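`CCC/[N:5]=[C:4](C)/[CH:3]=[C:1](/C)[O:8][C:2](C)=O>>CCC[N:5](/[C:4](C)=[CH:3]\[C:1](C)=[O:8])[C:2](C)=O`

`CC/[N:5]=[C:4](C)/[CH:3]=[C:1](/C)[O:8][C:2](C)=O>>CC[N:5](/[C:4](C)=[CH:3]\[C:1](C)=[O:8])[C:2](C)=O`

As drawn, from left to right, either reaction is a 1,5-shift of an acyl group from oxygen to nitrogen.

The single change between the two structures is the alkyl group on N5: the propyl member carries a propyl group there, the ethyl member an ethyl group. Each reactant is an open chain. N5 is joined by a double bond to C4, which bears a methyl group and is bonded to C3; C3 carries one hydrogen and is joined by a double bond to C1, which bears another methyl group and O8. O8 is the ester oxygen of an acetate, whose carbonyl carbon is C2. In both members N5-C2 forms and O8-C2 breaks, so the acetyl group is bonded to N5 in place of O8. In the same step N5-C4 drops to a single bond, C4-C3 rises to a double bond, C3-C1 drops to a single bond and C1-O8 rises to a double bond. The varied group thus stands directly on an atom that gains a bond, and its own bond to N5 is unchanged as drawn. Each product is an amide at N5, bearing the acetyl group, the alkyl group and C4, and its chain ends in a methyl ketone at C1 and O8.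

The kind of energy and the medium stay the same throughout: electronic energy, in the gas phase; both members' barriers are counted from the reactant at its lowest located minimum; the energies at both levels rest on the geometries optimised at B3LYP-D3(BJ)/def2-SVP; a gap is called only where it is larger than 1.0 kcal/mol. The barriers at B3LYP-D3(BJ)/def2-SVP are 6.5 kcal/mol for the propyl member and 5.4 kcal/mol for the ethyl member; between the two lies a gap of 1.1 kcal/mol, the ethyl member being the lower. At ωB97M-V/def2-TZVP the barrier is 8.3 kcal/mol for the propyl member and 7.9 kcal/mol for the ethyl member: the two lie 0.4 kcal/mol apart, too close to call. From B3LYP-D3(BJ)/def2-SVP to ωB97M-V/def2-TZVP the propyl member's barrier moves by +1.8 kcal/mol and the ethyl member's by +2.5 kcal/mol: the gap (the ethyl member's barrier less the propyl member's) goes from -1.1 kcal/mol to -0.4 kcal/mol and so moves by 0.7 kcal/mol. Across 151 counted pairs of 137 reactions in this class, a barrier's move has a median size of 2.8 kcal/mol, a gap's move one of 0.5 kcal/mol, and eight of ten gaps move by no more than 1.2 kcal/mol; taken over the 92 pairs whose gap is called at B3LYP-D3(BJ)/def2-SVP: the same order at ωB97M-V/def2-TZVP in 84, the other order in none, too close to call in 8; this pair is one of those counted. As for a further pair of this class, the gap at B3LYP-D3(BJ)/def2-SVP carries over to ωB97M-V/def2-TZVP as it is, within 1.2 kcal/mol in eight cases of ten; the barriers themselves move at least twice as far: 2.8 kcal/mol in the median against 0.5 kcal/mol; how true either level is lies outside these numbers. For this pair the gap's move is 0.7 kcal/mol: within the 1.2 kcal/mol that covers eight cases of ten; and the order that is called at B3LYP-D3(BJ)/def2-SVP cannot be called at ωB97M-V/def2-TZVP.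

How often such an estimate holds was counted on some computed cases of the class; for further cases it may hold less often.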